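I start from the drawing: `C/[CH:3]=[CH:1]/[CH:8]=[CH2:9].c1coc([CH:4]=[O:5])n1>>C[C@@H:3]1[CH:1]=[CH:8][CH2:9][C@@H:4](c2ncco2)[O:5]1`. This is the oxazol-2-yl member. The diene `C/[CH:3]=[CH:1]/[CH:8]=[CH2:9]` has a methyl group on C3 and only hydrogens on C9. The aldehyde `c1coc([CH:4]=[O:5])n1` has its oxazol-2-yl ring on C4, and C4 is joined to O5. Two bonds form, C9-C4 and C3-O5. The second member swaps the aldehyde and nothing else: `FC(F)[CH:4]=[O:5]` has a difluoromethyl group on C4. That change sits directly on an atom that gains a bond.

What would the group do? The forecaster reasoned that the difluoromethyl group would pull the carbonyl acceptor orbital down through the bonds alone. It reasoned that nothing would be lost in conjugation as C4 rehybridized. The forecaster expected the oxazol-2-yl ring to pull that orbital down through conjugation. It expected the same conjugation to stabilize the starting aldehyde, and it reasoned that a good share of this would be forfeited as the carbonyl pi bond was consumed. The forecaster expected the difluoromethyl member to have the lower barrier, and it guessed the size of the gap too.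

Unless the sentence names something else, read every energy as electronic energy at ωB97M-V/def2-TZVP on geometries from B3LYP-D3(BJ)/def2-SVP in the gas phase and every barrier as measured from the separated molecules. The blind forecast that the difluoromethyl member would have the lower barrier holds: the barrier in electronic energy above the separated molecules at ωB97M-V/def2-TZVP//B3LYP-D3(BJ)/def2-SVP in the gas phase for the oxazol-2-yl member, 21.2 kcal/mol, is higher than that for the difluoromethyl member, 16.4 kcal/mol. On the size of the gap, the blind forecast of 3.0 kcal/mol for the gap by which the difluoromethyl member would lie below the other, both barriers taken in electronic energy above the separated molecules at ωB97M-V/def2-TZVP//B3LYP-D3(BJ)/def2-SVP in the gas phase, came out 1.8 kcal/mol too small, which counts as a hit. In the calculation, the barrier in electronic energy above the separated molecules at ωB97M-V/def2-TZVP//B3LYP-D3(BJ)/def2-SVP in the gas phase of the oxazol-2-yl member lies 4.8 kcal/mol above that of the difluoromethyl member.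

Now I set the two transition states side by side. Each is exo, with six reacting atoms in its ring. The group stands on C4. I ask about C9-C4 now, the bond that reaches that carbon. C9-C4 at the transition state of the oxazol-2-yl member, 2.16 Å, is longer than that bond at the transition state of the difluoromethyl member, 2.04 Å. I turn to the other new bond, the one at the methyl end. C3-O5 at the transition state of the oxazol-2-yl member, 1.96 Å, is shorter than that bond at the transition state of the difluoromethyl member, 2.12 Å.

Lengths alone leave me short of a measure of progress. Bond orders are Wiberg bond orders in the IAO basis, at B3LYP-D3(BJ)/def2-SVP. I take the members one at a time. At the transition state of the difluoromethyl member, C9-C4 is further along than C3-O5. At the transition state of the oxazol-2-yl member, C9-C4 and C3-O5 are about equally far along. How evenly do the two bonds change? The synchronicity at the transition state of the difluoromethyl member, 0.79, is smaller than that at the transition state of the oxazol-2-yl member, 0.99. How far have they come on average? The mean share of their change in bond order that the two forming bonds have made at the transition state of the difluoromethyl member, 38%, and that at the transition state of the oxazol-2-yl member, 41%, are about the same. Where on the path does each saddle point stand? The transition state of the difluoromethyl member is early, and the transition state of the oxazol-2-yl member is central.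

Where does each step end? The reaction energy in electronic energy between the separate, relaxed molecules of the two sides at ωB97M-V/def2-TZVP//B3LYP-D3(BJ)/def2-SVP in the gas phase for the difluoromethyl member, -34.2 kcal/mol, is lower than that for the oxazol-2-yl member, -29.3 kcal/mol.

Does the C9-C4 distance at the transition state go along with the barrier here?

In this pair the lower barrier in electronic energy above the separated molecules at ωB97M-V/def2-TZVP//B3LYP-D3(BJ)/def2-SVP in the gas phase goes with the shorter C9-C4 distance at the transition state.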